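`C[N:8]=[CH2:3].N[CH:1]=[O:9]`

As drawn, a methyl group sits on N8 and two hydrogens sit on C3 in one partner, while an amino group and one hydrogen sit on C1 in the other, and O9 carries no substituent: `C[N:8]=[CH2:3].N[CH:1]=[O:9]>>C[N:8]1[C@@H:1](N)[O:9][CH2:3]1`. A class here gathers steps in which the same bonds change; in this step a carbon-nitrogen bond forms, a carbon-oxygen bond forms, a carbon-nitrogen double bond becomes a single bond and a carbon-oxygen double bond becomes a single bond; its fellow members are steps that start from two molecules, from a public data set, recomputed here. The sorting looks at the changing bonds and at which of them share an atom, at nothing beyond in the molecules; the members hold up to 9 non-hydrogen atoms. The molecule `[CH2:3]=[N:8]C` is the imine of formaldehyde and methylamine, with its double bond between the methylene carbon C3 and the nitrogen N8. The molecule `N[CH:1]=[O:9]` is formamide, with its double bond between the carbonyl carbon C1 and the oxygen O9. Two bonds form: N8-C1 joins the imine nitrogen to the carbonyl carbon, and C3-O9 joins the methylene carbon to the carbonyl oxygen. C1-O9 drops to a single bond, and C3-N8 drops to a single bond. At the saddle point, N8, C1, O9 and C3 form a ring of four atoms. What is new in the product `C[N:8]1[CH2:3][O:9][C@@H:1]1N` is a saturated four-membered ring in which each carbon lies between the nitrogen and the oxygen. C1 now bears both ring heteroatoms beside its amino group and is drawn as a stereocentre. Barriers from the separated molecules, in electronic energy, in the gas phase, on geometries optimised at B3LYP-D3(BJ)/def2-SVP. Between M06-2X/def2-TZVP and ωB97M-V/def2-TZVP this step's barrier moves by -0.9 kcal/mol: from 51.1 kcal/mol to 50.2 kcal/mol. For that change the class's median is -1.5 kcal/mol over 88 steps computed alike; eight of ten lie between -2.3 kcal/mol and -0.9 kcal/mol; this step lies at the upper edge of that span. For a next step computed alike expect the barrier at ωB97M-V/def2-TZVP within 0.8 kcal/mol of its barrier at M06-2X/def2-TZVP plus the class's median: eight of ten or more of the counted steps lay inside. If nothing is added, this step's barrier at M06-2X/def2-TZVP is 0.9 kcal/mol off the one at ωB97M-V/def2-TZVP; the sum with the median, 49.6 kcal/mol, is 0.6 kcal/mol off, within the allowance. This step is itself among the 88 steps counted.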